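Look at what sits on the reacting atoms before anything else. The nitrone `C1CC1[N+:9](=[CH2:2])[O-:7]` carries a cyclopropyl group on N9, and that nitrogen also holds the oxygen O7 and the carbon C2. C2 has two hydrogens and no other group, O7 has the formal negative charge, and N9 has the formal positive charge. The alkene `N#C/[CH:1]=[CH:5]\C#N` has one cyano group on C1 and one on C5, and the two stand cis across the double bond. Each alkene carbon also has one hydrogen.

Put the two molecules together and the drawing tells you what has to happen: `C1CC1[N+:9](=[CH2:2])[O-:7].N#C/[CH:1]=[CH:5]\C#N>>N#C[C@@H:1]1[CH2:2][N:9](C2CC2)[O:7][C@@H:5]1C#N`. Two new bonds are needed: C2-C1 forms, and O7-C5 forms. C2-N9 drops to a single bond, C1-C5 drops to a single bond, and a ring of five atoms closes, holding C1, C2, N9, O7 and C5. The cyclopropyl group stays on N9, and the cyano groups stay on C1 and C5.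

So where is the fork? Both paths make exactly these bonds from the same two molecules. They go by two names, exo and endo, and the cyano group is the reference for those names. The exo path leads to `N#C[C@@H]1CN(C2CC2)O[C@@H]1C#N`, and the endo path leads to `N#C[C@@H]1ON(C2CC2)C[C@@H]1C#N`. These two drawings are mirror images, and the hand shown is arbitrary: each path gives both enantiomers. For a chemist holding these drawings, the question is how high each barrier stands.

From the structures one would expect the endo approach to gain a small attraction between the slender cyano groups and the nitrone. Two cyano groups should pay a price next to the cyclopropyl group on N9 in that approach. The forecaster argued that the cyano nitrogens would also repel the negatively charged oxygen. The forecaster reasoned that these costs would outweigh the small attraction. The forecaster judged that the exo path would have the lower barrier, and it reasoned that the margin would stay small with groups this compact.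

What follows is electronic energy at ωB97M-V/def2-TZVP on geometries from B3LYP-D3(BJ)/def2-SVP in the gas phase, with each barrier counted from the separated molecules, wherever nothing else is named. The blind forecast that the exo path would have the lower barrier does not hold: the barrier in electronic energy above the separated molecules at ωB97M-V/def2-TZVP//B3LYP-D3(BJ)/def2-SVP in the gas phase on the endo path, 6.3 kcal/mol, is lower than that on the exo path, 8.0 kcal/mol. As for the size of the gap, the blind forecast of 1.5 kcal/mol for the gap by which the exo path would lie below the other, both barriers taken in electronic energy above the separated molecules at ωB97M-V/def2-TZVP//B3LYP-D3(BJ)/def2-SVP in the gas phase, came out 3.2 kcal/mol too large.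

Now the two saddle points themselves. By bond order is meant the Wiberg bond order in the IAO basis, by charge the IAO charge, at B3LYP-D3(BJ)/def2-SVP. On the exo path the reacting atoms form a ring of five atoms at the transition state, and the optimised structure has lengths of 2.04 Å for C2-C1 and 2.07 Å for O7-C5 at the exo transition state. The endo structure, also with a ring of five atoms, shows lengths of 2.01 Å for C2-C1 and 2.12 Å for O7-C5 at the endo transition state. The transition state is central in both paths.

Now the verdict on the pair: the endo path is favoured over the exo path, of the paths computed, and the barrier in electronic energy above the separated molecules at ωB97M-V/def2-TZVP//B3LYP-D3(BJ)/def2-SVP in the gas phase of the exo path lies 1.7 kcal/mol above that of the endo path.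

What sets the two transition states apart? Start with what they share: the two paths are about the same in the C2-C1 distance, the charge on C2, the charge on O7 and the charge on C1, all at the transition state. The difference shows up at the oxygen end of the new ring. In the calculation, O7-C5 at the endo transition state, 2.12 Å, is longer than that bond at the exo transition state, 2.07 Å. At the endo transition state, O7-C5 is less advanced than C2-C1. Each structure also puts a charge on C5, the alkene carbon of that bond: there stands -0.11 e on C5 at the exo transition state, beside -0.13 e on C5 at the endo transition state.

What about the two products? The reaction energy in electronic energy between the separate, relaxed molecules of the two sides at ωB97M-V/def2-TZVP//B3LYP-D3(BJ)/def2-SVP in the gas phase on the endo path, -31.6 kcal/mol, and that on the exo path, -31.6 kcal/mol, are about the same. The geometry calculation gives its own pair of barriers for the two paths: the barrier in electronic energy above the separated molecules at B3LYP-D3(BJ)/def2-SVP in the gas phase on the exo path, 3.9 kcal/mol, is higher than that on the endo path, 1.2 kcal/mol.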